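`CO/[CH:3]=[CH:6]\[O:7][CH2:4][CH:5]=[CH2:8]>>CO[C@@H:3]([CH2:8][CH:5]=[CH2:4])[CH:6]=[O:7]`

`CC/[CH:3]=[CH:6]\[O:7][CH2:4][CH:5]=[CH2:8]>>CC[C@@H:3]([CH2:8][CH:5]=[CH2:4])[CH:6]=[O:7]`

The two reactions shown share their class: either one, taken from left to right as drawn, is a Claisen-type [3,3]-sigmatropic rearrangement of an allyl vinyl or allyl aryl ether, sulfide or amine.

The one change between the two structures is the group on C3: a methoxy group in the methoxy member, an ethyl group in the ethyl member. On the left-hand side of each reaction stands an open-chain ether, in which O7 joins C6 to C4. C6 is double-bonded to C3, and the chain from C4 runs through C5 to a double bond between C5 and C8. On the right-hand side stands an aldehyde with its carbonyl group at C6 and O7, and a chain ending in a double bond between C5 and C4 is attached through C8. In both reactions, C3-C8 forms and O7-C4 breaks. C6-O7 and C4-C5 each rise to a double bond; C3-C6 and C5-C8 each drop to a single bond. The changed group stands on C3, an atom whose bonds change, on both sides.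

For both members the reaction energy is taken between the reactant and the product, each at its lowest located minimum, right-hand side less left-hand side; the level B3LYP-D3(BJ)/def2-SVP and the gas phase are common to the four reaction energies; which member has the lower, that is the more negative, reaction energy is said only for differences above 1.0 kcal/mol; the same structures, optimised at B3LYP-D3(BJ)/def2-SVP, are used for both kinds of energy, and the harmonic frequencies come from that level; each free energy is that of ideal gases at 1 atm and 298.15 K. In electronic energy, -17.2 kcal/mol is computed as the reaction energy of the methoxy member, -18.2 kcal/mol as that of the ethyl member: a difference of 1.0 kcal/mol, too close to call. The reaction energies in free energy are -18.7 kcal/mol (the methoxy member) and -17.1 kcal/mol (the ethyl member); the difference comes to 1.6 kcal/mol, and the lower value belongs to the methoxy member. The difference, the ethyl member's reaction energy less the methoxy member's, is itself a reaction energy: that of a formal exchange, the ethyl member's reaction run forwards and the methoxy member's run backwards. The methoxy member's reaction energy shifts by -1.5 kcal/mol between electronic energy and free energy; the ethyl member's shifts by +1.1 kcal/mol: the difference goes from -1.0 kcal/mol to +1.6 kcal/mol, a change of 2.6 kcal/mol. In this class, where 1,477 pairs of 1,515 reactions are counted, the median sizes are 0.7 kcal/mol for the shift of a reaction energy and 0.6 kcal/mol for the change of a difference; in eight pairs out of ten the change stays at 1.2 kcal/mol or less; a lower member can be named in electronic energy in 1,083 pairs: in free energy the same member is lower in 939, the other in none, and the call is too close in 144; the pairs counted for the class include this pair. On a further pair from this class, take the difference in free energy to be its value in electronic energy: within 1.2 kcal/mol of that value eight times out of ten; of the 1,083 ranked pairs the ranking survives in 939; a difference changes by 0.6 kcal/mol in the median, a reaction energy on its own shifts by 0.7 kcal/mol: more, though not twice as much; the accuracy of the harmonic treatment is not what these counts test. This pair: a change of 2.6 kcal/mol in the difference, outside the 1.2 kcal/mol that covers eight pairs in ten; no ranking can be given in electronic energy; in free energy the methoxy member is the lower.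

How often such an estimate holds was counted on some computed cases of the class; for further cases it may hold less often.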